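A: Take the two reactants as drawn, `C[C:9](=O)/[C:4](C)=[CH:3]\[C:8](N)=O` and `C[C:9](=O)/[C:4](N)=[CH:3]\[C:8](N)=O`. Each has an alkene, C4 and C3, with an acetyl carbon C9 on C4 and a primary amide carbon C8 on C3. C3 also bears a hydrogen.

B: And the one change?

A: The remaining group on C4, a methyl group in one member and an amino group in the other. It sits directly on a reacting atom. In the products C9-C4 breaks, C8-C3 breaks, and C8-C9 forms. With labels the methyl case is `C[C:9](=O)/[C:4](C)=[CH:3]\[C:8](N)=O>>C[C:9](=O)[C:8](N)=O.C[C:4]#[CH:3]`. The reacting atoms form a ring of four at the transition state.

B: What would one say from the structures alone?

A: The forecaster reasoned that the nitrogen lone pair of the amino member would feed into the alkene and on toward both carbonyl groups, but was mistaken about the acetyl group, which is cross-conjugated; of the two, the lone pair reaches only the amide carbonyl. It reasoned that this donation should stabilise that reactant. The forecaster argued that the transition state would dismantle the conjugation, and that a donor next to C3 should be unfavourable for any negative character there. The methyl member was expected to give up little of that kind. The forecaster therefore expected the methyl member to have the lower barrier, by a moderate margin.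

B: Conventions before any energy, please.

A: Throughout, barriers are counted from the reactant as the data set optimised it on its own; unless something else is named they are given in electronic energy, in the gas phase, at B3LYP-D3/TZVP. The energies are the RGD1 data set's own, at B3LYP-D3/TZVP; the set assigned each saddle point to its reaction with a trained classifier and reports no path followed from any of them at a DFT level; bond orders and charges are ours, at B3LYP-D3(BJ)/def2-SVP on the data set's geometries.

B: Which member, then?

A: The blind forecast that the methyl member would have the lower barrier holds: the barrier in electronic energy at B3LYP-D3/TZVP in the gas phase (above the reactant as the data set optimised it on its own) for the amino member, 99.6 kcal/mol, is higher than that for the methyl member, 95.5 kcal/mol.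

B: And the size of the gap?

A: In the calculation the barrier in electronic energy at B3LYP-D3/TZVP in the gas phase (above the reactant as the data set optimised it on its own) of the amino member lies 4.1 kcal/mol above that of the methyl member. Against that difference, the blind forecast of 4.0 kcal/mol for the gap by which the methyl member would lie below the other, both barriers taken in electronic energy at B3LYP-D3/TZVP in the gas phase (above the reactant as the data set optimised it on its own), came out 0.1 kcal/mol too small, which counts as a hit.

B: Where do the two steps come out in energy?

A: On the product side, the reaction energy in electronic energy at B3LYP-D3/TZVP in the gas phase (between the molecules of the two sides, each as the data set optimised it on its own) for the amino member, 45.5 kcal/mol, is higher than that for the methyl member, 36.2 kcal/mol.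

B: Now the saddle points. The varied group is on C4. What does its breaking bond look like?

A: A word on definitions: the bond orders are of Wiberg's kind, in the IAO basis and the charges are IAO charges, at B3LYP-D3(BJ)/def2-SVP on the data set's geometries. For the bond at C4, C9-C4 at the transition state of the amino member, 1.61 Å, is shorter than that bond at the transition state of the methyl member, 1.65 Å.

B: How does that bond compare with the other two inside each member?

A: In the methyl case C8-C9 is further along than C9-C4 at the transition state of the methyl member, and at the transition state of the methyl member, C8-C3 is further along than C9-C4. In the amino case at the transition state of the amino member, C8-C9 is further along than C9-C4, and C8-C3 is further along than C9-C4 at the transition state of the amino member.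

B: Is anything left alone by the change?

A: Across the pair, the two members are about the same in the C8-C9 distance, the C8-C3 distance, the charge on C8 and the charge on C9, all at the transition state. On position, the transition state is central in both members.

B: That leaves the two alkene carbons. What charge sits on C4?

A: The optimised structures show that the charge on C4 at the transition state of the methyl member, 0.02 e, is more negative than that at the transition state of the amino member, 0.11 e.

B: And its neighbour?

A: There the charge on C3 at the transition state of the amino member, -0.17 e, is more negative than that at the transition state of the methyl member, -0.09 e.

B: Does the charge on C3 go along with the barrier here?

A: In this pair the lower barrier in electronic energy at B3LYP-D3/TZVP in the gas phase goes with the less negative charge on C3 at the transition state.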